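The forecaster had the structures, the bonds that change, the level, the medium and the question in front of it; every number of the calculation stayed out of its sight. The step as drawn is `COC[C@H:3](C)[OH:1].C1CC1[N:5]=[CH2:9]>>COC[C:3](C)=[O:1].C1CC1[NH:5][CH3:9]`. As drawn, from left to right, this step is an uncatalysed transfer of two hydrogens from an alcohol to an imine. Partner A is `COC[C@H:3](C)[OH:1]`, which bears O1, H1, C3 and H3, and partner B is `[CH2:9]=[N:5]C1CC1`, which bears N5 and C9. On partner A, C3 carries a methyl group, a methoxymethyl group, O1 and H3, and O1 carries H1. On partner B, N5 carries a cyclopropyl ring and a double bond to C9, a methylene end. Reading the drawing across the arrow, O1-H1 and H3-C3 break, while H1-N5 and H3-C9 form. C3-O1 rises to a double bond and C9-N5 drops to a single bond, so the alcohol ends as a ketone and the imine as a secondary amine.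

The forecaster pictured H1 moving as a proton from O1 to N5, while H3 would move as a hydride from C3 to C9. The forecaster reasoned that the whole reorganization of charge would have to happen within one ring-shaped transition state, since no catalyst, metal or base would be present. The forecaster argued that both hydrogens should be in flight at once and that the ring should be bent away from linear transfer. The forecaster reasoned from this to a figure for the barrier above the complex. The forecaster thought that the cyclopropyl group should keep N5 reasonably basic. The forecaster reasoned that C9 should be an accessible hydride acceptor. The forecaster expected the proton transfer to be somewhat more advanced than the hydride transfer, so H1-N5 should be shorter than H3-C9. The forecaster assumed near-thermoneutral energetics, so the transition state should be central.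

In the calculation, the path runs in one stage, and the saddle point carries a single imaginary frequency of 1100i cm-1. Of the stretching of the four forming and breaking bonds in the imaginary mode, O1-H1 makes up 37%. The energies of the step are the next question. For these energies, the setting, unless another is named: electronic energy with zero-point energy, B3LYP-D3(BJ)/def2-TZVP//B3LYP-D3(BJ)/def2-SVP, the gas phase, with a barrier measured from the complex of the two partners. Partner by partner, the 62.2 kcal/mol of electronic energy to distort partner A, the 9.3 kcal/mol of electronic energy to distort partner B and the electronic interaction energy of -51.0 kcal/mol between them add up to the barrier of 20.5 kcal/mol in electronic energy above the separated molecules at B3LYP-D3(BJ)/def2-SVP in the gas phase. The electronic distortion energy of partner B at B3LYP-D3(BJ)/def2-SVP in the gas phase, 9.3 kcal/mol, is smaller than that of partner A, 62.2 kcal/mol. For the step itself, the calculation arrives at a barrier of 29.5 kcal/mol above the complex of the two partners, in electronic energy with zero-point energy at B3LYP-D3(BJ)/def2-TZVP//B3LYP-D3(BJ)/def2-SVP in the gas phase. The blind forecast of 34.0 kcal/mol for the barrier in electronic energy with zero-point energy above the complex of the two partners at B3LYP-D3(BJ)/def2-TZVP//B3LYP-D3(BJ)/def2-SVP in the gas phase proved 4.5 kcal/mol too high. The step as a whole carries a reaction energy that comes to -4.7 kcal/mol between the minima at the two ends of the path, in electronic energy with zero-point energy at B3LYP-D3(BJ)/def2-TZVP//B3LYP-D3(BJ)/def2-SVP in the gas phase. At this level and between these minima, the step runs further downhill than the forecaster's near-thermoneutral guess.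

The geometry of the reacting atoms is the next question. Partner A brings O1-H1 at 0.98 Å at the reactant end of the path and H3-C3 at 1.11 Å. At the saddle point the optimised structure has O1-H1 at 1.36 Å at the transition state and H3-C3 at 1.27 Å. The two new bonds settle at H3-C9 at 1.12 Å at the product end of the path and H1-N5 at 1.02 Å. The saddle point has H3-C9 at 1.51 Å at the transition state. The forecast of 1.42 Å for H3-C9 proved 0.09 Å too short, which counts as a hit. The same structure has H1-N5 at 1.16 Å. The forecast of 1.32 Å for H1-N5 proved 0.16 Å too long.

For the electronic side of the step, the bond orders are of Wiberg's kind, in the IAO basis and the charges are IAO charges, at B3LYP-D3(BJ)/def2-SVP. Across the two partners, partner A has taken up 0.03 e of charge at the transition state, and partner B has given up 0.03 e of charge at the transition state. For C3, the calculation pairs a charge of 0.12 e on C3 at the reactant end of the path with a charge of 0.22 e on C3 at the transition state. The bond order of O1-H1 at the transition state, 0.30, is smaller than that of H3-C3, 0.57. The bond order of H3-C9 at the transition state, 0.34, is smaller than that of H1-N5, 0.59. For the two heavy-atom bonds, the structure has C3-O1 with a bond order of 1.26 at the transition state and C9-N5 with a bond order of 1.44.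

How far has each bond come? Among the bonds to H1, O1-H1 has made 63% of its change in bond order, and H1-N5 has made 62% of its change in bond order. Among the bonds to H3, H3-C3 has made 38% of its change in bond order, and H3-C9 has made 36% of its change in bond order. At the transition state, H3-C3 and H3-C9 are about equally far along, and O1-H1 and H1-N5 are about equally far along at the transition state. On average the four forming and breaking bonds stand at 50% of their change in bond order at the transition state. On the position of the saddle point, the blind forecast that the transition state would be central holds: the saddle point is central.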